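`[C-:6]#[O+:2].[H]/N=[CH:9]/[NH:3]C`

C6-C9, N3-C6 and N3-C9 are the bonds to make and break in `[C-:6]#[O+:2].[H]/N=[CH:9]/[NH:3]C>>[H]/N=[CH:9]/[C:6](=[O:2])[NH:3]C`. A class here gathers steps in which the same bonds change; in this step a carbon-carbon bond forms, a carbon-nitrogen bond forms, a carbon-nitrogen bond breaks and a carbon-oxygen triple bond becomes a double bond; its fellow members are steps that start from two molecules, from a public data set, recomputed here. In the steps of one class the same bonds change and the same ones share an atom; the members have at most 10 non-hydrogen atoms.

What are the two molecules? One is carbon monoxide, with C6 triple-bonded to O2. As drawn, C6 carries a formal negative charge and O2 a formal positive charge. The other is a formamidine with a methyl group on one nitrogen.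

What sits at the reacting atoms of the formamidine? C9 bears one hydrogen, a double bond to an unlabelled nitrogen and a single bond to N3. That unlabelled nitrogen carries a hydrogen of its own. N3 bears a hydrogen and the methyl group.

Which partners change? C6-C9 forms and joins the carbon of carbon monoxide to the formamidine carbon. N3-C9 breaks, and N3-C6 forms in the same step, which places N3 on the carbon from carbon monoxide. At the saddle point, three of the four labelled atoms form a ring and the other labelled atom lies outside it.

What is new in the product? C6 is now an amide carbon, bonded to C9, to N3 and to O2, and C6-O2 is a double bond. The formal charges on C6 and O2 are gone.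

Gas phase, electronic energies, barriers from the separated molecules; the geometries come from B3LYP-D3(BJ)/def2-SVP. From B3LYP/def2-SVP to B3LYP-D3(BJ)/def2-SVP this step's barrier goes from 71.9 kcal/mol to 69.0 kcal/mol: by -2.9 kcal/mol. Its class, 68 steps computed alike, has a median of -3.4 kcal/mol for that change, with eight of ten from -4.0 kcal/mol to -2.9 kcal/mol: this step lies at the upper edge of that span. For a next step of this class computed alike, add the class's median to its barrier at B3LYP/def2-SVP and allow 0.6 kcal/mol either way for the barrier at B3LYP-D3(BJ)/def2-SVP: of the steps counted, eight of ten or more bear that out. If nothing is added, this step's barrier at B3LYP/def2-SVP is 2.9 kcal/mol off the one at B3LYP-D3(BJ)/def2-SVP; the sum with the median, 68.5 kcal/mol, is 0.5 kcal/mol off, within the allowance. This step is one of the 68 steps counted.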